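`C[C@H:5]1[CH:3]=[C:2](c2c(F)c(F)c(F)c(F)c2F)[O:6]1`

The bond to break is O6-C5, and the reaction as drawn is `C[C@H:5]1[CH:3]=[C:2](c2c(F)c(F)c(F)c(F)c2F)[O:6]1>>C/[CH:5]=[CH:3]/[C:2](c1c(F)c(F)c(F)c(F)c1F)=[O:6]`. O6-C2 rises to a double bond. C3-C5 rises to a double bond. C2-C3 drops to a single bond. All four of these bonds belong to one small ring.

The reactant holds a four-membered ring with one oxygen atom and one carbon-carbon double bond in it. C2 and C3 carry that double bond, and O6 joins C2 to C5. A methyl group stands on C5, and a pentafluorophenyl group stands on C2. C3 carries one hydrogen atom in both structures, and C5 carries one hydrogen atom and the methyl group in both. In the product the ring is gone. An open chain runs from the methyl group over C5 and C3 to C2, and C2 now bears O6 as a carbonyl oxygen beside the pentafluorophenyl group. The two structures are isomers: every atom stays, and the drawn bonds are rearranged.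

As drawn, from left to right, this step is a four-electron ring opening of a 2H-oxete.

The bond to look at along the path is O6-C5. Heights along the way need a convention: the level is B3LYP-D3(BJ)/def2-SVP in the gas phase and the energies are given in electronic energy, unless something else is named; a barrier is counted from the minimum at the reactant end of the path. By bond order is meant the Wiberg bond order in the IAO basis, by charge the IAO charge. What do the oxygen atom and C5 look like part of the way up the climb? 27% into the stretch of the path in which the bonds change, the electronic energy at B3LYP-D3(BJ)/def2-SVP in the gas phase stands at 19.3 kcal/mol above the minimum at the reactant end of the path; O6-C5 is 1.80 Å long (bond order 0.73).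

Where, then, does the top of the barrier lie? The transition state comes at 53% of the stretch of the path in which the bonds change.

How far have the bond changes come at that saddle point? Judged by how far the bond changes have come, the transition state is central.

How high does the saddle point stand above the four-membered ring? The climb comes out as a 23.5 kcal/mol barrier in electronic energy above the minimum at the reactant end of the path at B3LYP-D3(BJ)/def2-SVP in the gas phase. Beside it stands a 26.1 kcal/mol barrier in electronic energy above the minimum at the reactant end of the path at ωB97M-V/def2-TZVP//B3LYP-D3(BJ)/def2-SVP in the gas phase.

Does an intermediate interrupt the way between the ring and the open chain, or how many stages does the path have? The path has a single stage.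

The next place to look lies on the far side of the saddle point, and the pair to look at is again the oxygen atom and C5. What is left of the bond between them there? 73% into the stretch of the path in which the bonds change, the electronic energy at B3LYP-D3(BJ)/def2-SVP in the gas phase stands at 20.4 kcal/mol above the minimum at the reactant end of the path; O6-C5 is 2.10 Å long (bond order 0.28). The point at 73% of that stretch is not the path's end: its energy stands 45.2 kcal/mol above the minimum at the product end of the path. The calculation gives a -24.8 kcal/mol reaction energy in electronic energy between the minima at the two ends of the path at B3LYP-D3(BJ)/def2-SVP in the gas phase.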